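I start with the drawing. The reactant is `Cc1cc(N)oc1C`, a ring of five atoms as drawn: one oxygen and four carbons. With labels it reads `C[c:8]1o[c:5](N)[cH:1][c:2]1C`. C5 and C8 are the two ring carbons bonded to the oxygen. C5 bears the amino group. C8 bears a methyl group. C2 bears the other methyl group, and C1 bears a hydrogen.

Now the product, `C[C:8]12O[C:5]1(N)[CH:1]=[C:2]2C`. C5 and C8 are bonded to one another there. So C5-C8 forms, across the ring. The oxygen stays bonded to both carbons, so oxygen, C5 and C8 make a ring of three atoms as drawn. C5, C1, C2 and C8 make a ring of four atoms beside it. Two rings now stand where one stood. C5-C1 drops to a single bond. C2-C1 rises to a double bond. C8-C2 drops to a single bond. One new bond, three bonds reshuffled, one molecule. I commit to that reading and move on.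

How high is the climb? I have nothing computed for this molecule yet. I reach for relatives instead. What makes them relatives?

The members of the class share this much: C5-C8 forms, and C5-C1 and C2-C1 and C8-C2 change their bond order, from one reactant molecule, in the RGD1 data set, computed anew at B3LYP-D3(BJ)/def2-SVP. Nothing else is shared by rule. The numbers of the class are counted over the 39 reactions of this class from the RGD1 data set that we have computed anew, each with a path of our own that joins its two ends.

I fix the convention before I take an energy: what follows is electronic energy at ωB97M-V/def2-TZVP on geometries from B3LYP-D3(BJ)/def2-SVP in the gas phase wherever nothing else is named, with each barrier counted from the minimum at the reactant end of the path.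

How good is such a card at its own game? Tested on itself, it shows a mean absolute error of 5.7 kcal/mol for the card's own estimate of the barrier in electronic energy (the median of the other members), each member left out in turn. Counted another way, for 23% of the members the left-out estimate lies within two kcal/mol of the calculated barrier. I keep both numbers beside me.

Now the anchor. The card holds a median barrier of the class of 86.2 kcal/mol in electronic energy above the minimum at the reactant end of the path. Toward the upper end of the spread it holds a 90th-percentile barrier of the class of 91.3 kcal/mol. For the other side of the hill there is a median reaction energy of the class of 57.2 kcal/mol in electronic energy.

What does that say for my molecule? Here the class card's estimate of 86.2 kcal/mol for the barrier in electronic energy above the minimum at the reactant end of the path at ωB97M-V/def2-TZVP//B3LYP-D3(BJ)/def2-SVP in the gas phase, made without this reaction, came out exactly right.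

Then the molecule's own numbers. For `Cc1cc(N)oc1C` the calculation finds an 86.2 kcal/mol barrier in electronic energy above the minimum at the reactant end of the path at ωB97M-V/def2-TZVP//B3LYP-D3(BJ)/def2-SVP in the gas phase. On the product side, `CC1=CC2(N)OC12C` lies at a reaction energy of 62.5 kcal/mol in electronic energy between the minima at the two ends of the path at ωB97M-V/def2-TZVP//B3LYP-D3(BJ)/def2-SVP in the gas phase. As for the place of the saddle point along the path, this is an early transition state.

The lengths remain. Only one bond is new, so only one distance is worth asking about. How close do the two carbons stand at the top? Across the relatives I find a median C5-C8 length of 1.86 Å at the transition states of the class and a 10th-percentile C5-C8 length of 1.82 Å. The optimised saddle point of this reaction has C5-C8 measuring 1.83 Å at the transition state. On that distance, the class card's estimate of 1.86 Å for C5-C8 at the transition state, made without this reaction, came out 0.03 Å too long.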